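The question: which bonds does the step `CCOC(=O)C[C@@:4]1([Cl:8])[N:6]=[N:3]1>>CCOC(=O)C[C:4][Cl:8].[N:6]#[N:3]` make and break, and what stands at the reacting atoms on each side? The step drawn here, read from left to right, is a loss of dinitrogen from a diazirine to a carbene. C4-N6 and C4-N3 are the two bonds that break, and the drawing shows no new bond between atoms that were apart. The reactant is a neutral molecule built on a three-membered ring of one carbon and two nitrogens. Its ring carbon, C4, has four neighbours: N6, N3, the chlorine atom Cl8 and a methylene carbon. That methylene carbon is joined to the carbonyl carbon of an ethyl ester. N6 and N3 are joined to each other by a double bond in the ring and carry no substituent. One product is the carbene, an open chain in which C4 has two neighbours, Cl8 and the methylene carbon, and carries no hydrogen. The other product is dinitrogen, a neutral molecule of the two atoms N6 and N3, with N6-N3 drawn as a triple bond. The carbene is drawn with no formal charge on C4. One set of geometries, optimised at B3LYP-D3(BJ)/def2-SVP, serves both levels; by reaction energy is meant the difference between the separate, relaxed molecules of the two sides; electronic energies in the gas phase are used throughout. For this step the calculation gives a reaction energy of 11.2 kcal/mol at M06-2X/def2-TZVP and of 8.7 kcal/mol at ωB97M-V/def2-TZVP: the reaction energy shifts by -2.5 kcal/mol. Over 107 counted steps of this class, the same change of level shifts the reaction energy by -2.6 kcal/mol in the median, by -2.9 kcal/mol to -1.8 kcal/mol in eight of ten; this step, one of those counted, lies inside that span. For a further step in this class, its reaction energy at M06-2X/def2-TZVP less 2.6 kcal/mol stands for the one at ωB97M-V/def2-TZVP, allowing 0.8 kcal/mol, as far as that span reaches from the median; the margin tells how well the one level can stand in for the other in this class, not how accurate either is. For this step the rule yields 11.2 kcal/mol less 2.6 kcal/mol, that is 8.6 kcal/mol; at ωB97M-V/def2-TZVP the calculation gives 8.7 kcal/mol; the difference, 0.1 kcal/mol, is inside the margin.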